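This case begins with a forecaster who had the drawn structures, the list of bonds that change, the level and the medium, and who had no number from the calculation. No energy, length or bond order was in view. The step as drawn is `C[C:7](C)(N)[CH:5]1[C-:9]=[NH+:1]C=[CH:6]1>>C[C:7](C)(N)[c:9]1[nH:1]c[cH:6][cH:5]1`. The ring of the reactant has five atoms: C5, C9, N1, one further carbon and C6. C5 carries a hydrogen and the tertiary carbon C7, which bears two methyl groups and an amino group. C9 stands between C5 and N1 and is drawn with a formal negative charge. N1 carries a hydrogen and a formal positive charge, and a double bond joins it to C9. In the drawn product C7 is bonded to C9, C5 carries only its hydrogen, and the ring is a pyrrole. So the new bond C7-C9 forms and C7-C5 breaks, and C7 moves between two neighbouring ring carbons.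

The forecaster pictured a three-centre bridged transition state, with C7 partly bonded to both ring carbons. The forecaster reasoned that C9 had strong carbene character. It reasoned that the migration of an alkyl group to such a centre should be easy. The forecaster argued that forming the pyrrole ring would supply a large driving force. The forecaster judged the reactant to be a high-energy species. Two effects were expected to work against the shift. The forecaster argued that the nitrogen lone pair would reduce the appetite of C9 for the migrating group. The forecaster expected a further cost in swinging the two methyl groups and the amino group of C7 over the ring edge. The forecaster concluded with one figure for the barrier after weighing these effects. It reasoned that a step with so large a driving force should have an early transition state. The forecaster pictured C7 leaning toward C9 while still closer to C5. The forecaster assumed one length for C7-C5 and another for C7-C9 at that point.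

Turning to the calculation, energies are given in electronic energy at ωB97M-V/def2-TZVP//B3LYP-D3(BJ)/def2-SVP in the gas phase, unless something else is named, and a barrier is counted from the minimum at the reactant end of the path. The computed path passes through one structure with a single imaginary frequency of 261i cm-1. The path has a single stage. Between its two ends the step comes with a reaction energy in electronic energy between the minima at the two ends of the path at ωB97M-V/def2-TZVP//B3LYP-D3(BJ)/def2-SVP in the gas phase that comes to -50.4 kcal/mol. How high is the climb? The calculation gives a barrier of 28.5 kcal/mol in electronic energy above the minimum at the reactant end of the path at ωB97M-V/def2-TZVP//B3LYP-D3(BJ)/def2-SVP in the gas phase. The blind forecast of 13.0 kcal/mol for the barrier in electronic energy above the minimum at the reactant end of the path at ωB97M-V/def2-TZVP//B3LYP-D3(BJ)/def2-SVP in the gas phase came out 15.5 kcal/mol too low.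

Next come the two bonds that carry C7 across the ring edge. The breaking bond appears in the optimised structures as C7-C5 measuring 1.57 Å at the reactant end of the path, then as C7-C5 measuring 2.32 Å at the transition state. The forecast of 1.92 Å for C7-C5 came out 0.40 Å too short. For the forming bond the computed path has C7-C9 measuring 1.52 Å at the product end of the path and C7-C9 measuring 2.42 Å at the transition state. The forecast of 2.18 Å for C7-C9 came out 0.24 Å too short.

How much bonding is left in each contact? For this question, the bond orders are of Wiberg's kind, in the IAO basis and the charges are IAO charges, at B3LYP-D3(BJ)/def2-SVP. The breaking contact carries a C7-C5 bond order of 0.31 at the transition state, and the forming contact carries a C7-C9 bond order of 0.20. Inside the ring the same structure shows a C5-C6 bond order of 1.26, a C9-C5 bond order of 1.29 and an N1-C9 bond order of 1.28. The charges come next, each beside its starting value. The migrating carbon shows 0.18 e on C7 at the reactant end of the path and 0.25 e on C7 at the transition state. The carbon it leaves shows -0.14 e on C5 at the reactant end of the path and -0.18 e on C5 at the transition state. The receiving carbon shows -0.20 e on C9 at the reactant end of the path and -0.33 e on C9 at the transition state.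

The imaginary mode divides its motion between the two bonds. C7-C5 makes up 73% of the stretching of the two forming and breaking bonds in the imaginary mode, and C7-C9 makes up 27% of the stretching of the two forming and breaking bonds in the imaginary mode. As for the sequence, along the path C7-C5 changes before C7-C9. At the transition state, C7-C9 is less advanced than C7-C5. The remaining measure is the distance each bond has covered. C7-C5 has covered 67% of the way to its product bond order at the transition state, while C7-C9 has covered 19% of the way to its product bond order. The two forming and breaking bonds have made 43% of their change in bond order on average. Where on the path does this structure stand? The blind forecast that the transition state would be early does not hold: the transition state is central.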